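`C[NH:7][NH:1][OH:3]`

Two bonds have to break, N7-H7 and O3-H3, and one new bond, H3-H7, has to form. In the reactant `C[NH:7][NH:1][OH:3]` a methyl group and H7 stand on N7, N7 is joined to N1, N1 carries O3, and O3 carries H3. The two hydrogen atoms that leave are thus held by the two ends of a chain of three heavy atoms. The products are `C/[N:7]=[NH+:1]\[O-:3]` and `[H][H]`. In the drawn product N1-N7 rises to a double bond, N1 bears a formal positive charge and O3 a formal negative charge. At the saddle point the reacting atoms form a ring of five atoms: N7, N1, O3, H3 and H7. The saddle point and the minima on both sides of it were optimised at B3LYP-D3(BJ)/def2-SVP in the gas phase; every other level enters as a single point on those geometries.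

How high is the barrier for expelling a hydrogen molecule through this ring, and how does the number depend on the level that is named with it? An energy needs its convention: barriers are counted from the minimum at the reactant end of the path; unless something else is named they are given in electronic energy, in the gas phase, at B3LYP-D3(BJ)/def2-SVP. At the geometry's own level the calculation finds a barrier of 54.7 kcal/mol in electronic energy above the minimum at the reactant end of the path at B3LYP-D3(BJ)/def2-SVP in the gas phase. The accompanying quantity for the whole step is a reaction energy in electronic energy between the minima at the two ends of the path at B3LYP-D3(BJ)/def2-SVP in the gas phase that comes to 12.6 kcal/mol.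

What does the same level give once its dispersion term is left out? The single points yield a barrier of 56.1 kcal/mol in electronic energy above the minimum at the reactant end of the path at B3LYP/def2-SVP//B3LYP-D3(BJ)/def2-SVP in the gas phase. As for the shift, going from B3LYP-D3(BJ)/def2-SVP to B3LYP/def2-SVP//B3LYP-D3(BJ)/def2-SVP, in electronic energy in the gas phase, raises the barrier, counted from the minimum at the reactant end of the path, by 1.4 kcal/mol. The step then has a reaction energy in electronic energy between the minima at the two ends of the path at B3LYP/def2-SVP//B3LYP-D3(BJ)/def2-SVP in the gas phase that comes to 12.6 kcal/mol.

The next level differs in name and in basis set. Here the result is a barrier of 65.3 kcal/mol in electronic energy above the minimum at the reactant end of the path at M06-2X/def2-TZVP//B3LYP-D3(BJ)/def2-SVP in the gas phase. Set against the level of the geometries, going from B3LYP-D3(BJ)/def2-SVP to M06-2X/def2-TZVP//B3LYP-D3(BJ)/def2-SVP, in electronic energy in the gas phase, raises the barrier, counted from the minimum at the reactant end of the path, by 10.6 kcal/mol. For the two ends of the path the computed value is a reaction energy in electronic energy between the minima at the two ends of the path at M06-2X/def2-TZVP//B3LYP-D3(BJ)/def2-SVP in the gas phase that comes to 18.8 kcal/mol.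

What does the remaining level say? It returns a barrier of 62.7 kcal/mol in electronic energy above the minimum at the reactant end of the path at ωB97M-V/def2-TZVP//B3LYP-D3(BJ)/def2-SVP in the gas phase. The step comes with a reaction energy in electronic energy between the minima at the two ends of the path at ωB97M-V/def2-TZVP//B3LYP-D3(BJ)/def2-SVP in the gas phase that comes to 18.4 kcal/mol. In this case, going from B3LYP-D3(BJ)/def2-SVP to ωB97M-V/def2-TZVP//B3LYP-D3(BJ)/def2-SVP, in electronic energy in the gas phase, raises the barrier, counted from the minimum at the reactant end of the path, by 8.0 kcal/mol.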